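`C/[N:4]=[N+:6](\C)[N-:2]C(=O)C(F)(F)F.C[C:1]#[CH:7]>>C[N:4]1[N:6](C)[N:2](C(=O)C(F)(F)F)[CH:7]=[C:1]1C`

`C/[N:4]=[N+:6](\C)[N-:2]C(=O)C(F)(F)F.Br[C:1]#[CH:7]>>C[N:4]1[N:6](C)[N:2](C(=O)C(F)(F)F)[CH:7]=[C:1]1Br`

Taken from left to right as drawn, each of the two reactions is a 1,3-dipolar cycloaddition of an azimine to an alkyne.

The methyl member and the bromo member share one left-hand partner, the azimine `C/[N:4]=[N+:6](\C)[N-:2]C(=O)C(F)(F)F`, an open chain of three nitrogens: N4 carries a methyl group and is double-bonded to N6, N6 carries a methyl group and the formal plus charge, and N2 carries a trifluoroacetyl group and the formal minus charge. The other left-hand partner is a terminal alkyne in each case, with the triple bond C1-C7 and a hydrogen on C7. In the methyl member that alkyne is `[CH:7]#[C:1]C`, in the bromo member `[CH:7]#[C:1]Br`. On the right-hand side of each reaction stands one neutral five-membered ring of N4, N6, N2, C7 and C1: `C[C:1]1=[CH:7][N:2](C(=O)C(F)(F)F)[N:6](C)[N:4]1C` in the methyl member, `C[N:4]1[C:1](Br)=[CH:7][N:2](C(=O)C(F)(F)F)[N:6]1C` in the bromo member. The ring has two bonds that the left-hand side lacks, N4-C1 and N2-C7. N4-N6 drops to a single bond, C1-C7 is a double bond on the right, and the formal charges are gone. The one group changed is the substituent on C1: a methyl group in the methyl member, a bromine atom in the bromo member. On both sides it sits directly on C1, an atom whose bonds change.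

Two reaction energies within 1.0 kcal/mol of each other are too close to call; otherwise the more negative one is named as the lower; at neither level is a structure relaxed again: reactants and products stand as optimised at B3LYP-D3(BJ)/def2-SVP; one definition serves both members: right-hand side less left-hand side, taken between the separate, relaxed molecules of the two sides; neither the kind of energy nor the medium changes: each number is an electronic reaction energy in the gas phase.

The methyl member has a reaction energy of -62.4 kcal/mol at B3LYP-D3(BJ)/def2-SVP, the bromo member one of -69.0 kcal/mol; the difference comes to 6.6 kcal/mol, and the lower value belongs to the bromo member.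

The methyl member's reaction energy at B3LYP-D3(BJ)/def2-TZVP amounts to -53.3 kcal/mol, the bromo member's to -58.9 kcal/mol: a difference of 5.6 kcal/mol, and the bromo member lies lower.

The difference, the bromo member's reaction energy less the methyl member's, is what a formal exchange would cost or give: the bromo member's reaction forwards together with the methyl member's backwards.

As the level changes, the methyl member's reaction energy shifts by +9.1 kcal/mol, the bromo member's by +10.1 kcal/mol: the difference goes from -6.6 kcal/mol to -5.6 kcal/mol, a change of 1.0 kcal/mol.

For 590 counted pairs from 390 reactions of the class, this change of level shifts a reaction energy by 9.5 kcal/mol and the difference within a pair by 1.1 kcal/mol, median sizes; in eight pairs out of ten the difference changes by at most 1.8 kcal/mol; a lower member is named at B3LYP-D3(BJ)/def2-SVP in 463 pairs; at B3LYP-D3(BJ)/def2-TZVP that member stays lower in 425, gives way in none, and the call is too close in 38; this pair was itself counted for the class.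

If a further pair from the class is to be judged, estimate the difference at B3LYP-D3(BJ)/def2-TZVP by the one at B3LYP-D3(BJ)/def2-SVP; eight times out of ten the two lie within 1.8 kcal/mol; of the 463 ranked pairs the ranking survives in 425; one reaction energy alone shifts by 9.5 kcal/mol in the median, at least double the 1.1 kcal/mol of a difference; whether either level is right in itself, these counts do not say.

Carried over unchanged, this pair's difference would be off by 1.0 kcal/mol, within the 1.8 kcal/mol allowed; and the bromo member keeps the lower reaction energy from B3LYP-D3(BJ)/def2-SVP to B3LYP-D3(BJ)/def2-TZVP.

How often such an estimate holds was counted on some computed cases of the class; for further cases it may hold less often.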